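`c1ccc([C:7]#[N+:8][CH2-:9])cc1.COC(=O)OC[C:4]#[CH:3]`

Two bonds to make, C7-C3 and C9-C4, and none drawn as breaking: `c1ccc([C:7]#[N+:8][CH2-:9])cc1.COC(=O)OC[C:4]#[CH:3]>>COC(=O)OC[C:4]1=[CH:3][C:7](c2ccccc2)=[N:8][CH2:9]1`. As drawn, from left to right, this step is a 1,3-dipolar cycloaddition of a nitrile ylide to an alkyne. Start with the ylide, a chain of three atoms. C7 carries the phenyl ring and a triple bond to N8; N8 carries the formal positive charge; C9 is a methylene end with two hydrogens and the formal negative charge. The alkyne is a propargyl carbonate. C3 is its terminal carbon, with one hydrogen, and C4 is the inner carbon, bearing a methylene that leads through oxygen to the methyl carbonate group. Note which ends pair up as drawn: the phenyl-bearing C7 meets the terminal C3, and the methylene end C9 meets C4, the alkyne carbon with the carbonate arm. New in the product is a five-membered ring of C3, C4, C9, N8 and C7 that carries no formal charge. In that ring C7 bears the phenyl ring and a double bond to N8, C3 bears its hydrogen and a double bond to C4, C4 bears the carbonate arm, and C9 is a saturated methylene between N8 and C4. Electronic energies in the gas phase, barriers from the separated molecules; both levels on geometries from B3LYP-D3(BJ)/def2-SVP. This step's barrier reads 2.9 kcal/mol at B3LYP-D3(BJ)/def2-SVP and 6.0 kcal/mol at ωB97M-V/def2-TZVP, a move by +3.1 kcal/mol. In its class, 143 steps computed alike, the same change comes to +2.8 kcal/mol in the median and to between +2.2 kcal/mol and +3.5 kcal/mol in eight of ten: this step lies inside that span. For a next step computed alike expect the barrier at ωB97M-V/def2-TZVP within 0.7 kcal/mol of its barrier at B3LYP-D3(BJ)/def2-SVP plus the class's median: the sum lay that near in eight of ten or more of the steps counted. Left as it stands, this step's 2.9 kcal/mol at B3LYP-D3(BJ)/def2-SVP lies 3.1 kcal/mol from its barrier at ωB97M-V/def2-TZVP; with the median added the sum reads 5.7 kcal/mol and misses by 0.3 kcal/mol: within the allowance. This step belongs to the 143 steps counted.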